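The ring of atoms in which the bonds change at the saddle point of `Cl[C:7]#[N+:1][O-:6].O=C1C=C(F)C(=O)[CH:9]=[CH:4]1>>O=C1C=C(F)C(=O)[C@@H:9]2[O:6][N:1]=[C:7](Cl)[C@H:4]12` has five members: C7, N1 and O6 from the nitrile oxide, C4 and C9 from the quinone. The nitrile oxide is a short chain: chlorine stands on C7, a triple bond joins C7 to N1, and a single bond joins N1 to O6, with the formal positive charge on N1 and the formal negative charge on O6. The two ends of that chain are C7 and O6, and these are the atoms that take on new partners. The quinone is a six-membered ring with two carbonyl groups in opposite positions and two carbon-carbon double bonds between them. One of those double bonds carries the fluorine and stays as drawn; the other is C4-C9, with one hydrogen on each carbon, and this is the bond that reacts. The two carbons of C4-C9 are distinct: C9 is joined to the carbonyl carbon that neighbours the fluorine-bearing carbon, while C4 is joined to the other carbonyl carbon. The reaction as drawn puts O6 on C9 and C7 on C4, so the oxygen end of the chain goes to the carbon on the fluorine side of the ring. Two new bonds arise in this one step, C7-C4 and O6-C9, and the drawn product carries no formal charges on N1 or O6. In that product C7 still bears the chlorine and is doubly bonded to N1, N1 stays bonded to O6, and C4 and C9 each keep their hydrogen and are now stereocentres. The two carbonyl groups and the fluorinated double bond appear unchanged on the product side.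

No structure was relaxed in a solvent: each number there rests on single points at the gas-phase geometries and is set against the gas phase; energies are electronic, at B3LYP-D3(BJ)/def2-SVP, the barrier counted from the complex of the two partners; 0.5 kcal/mol or less counts as about the same. For the addition of C7 and O6 across C4-C9 the calculation finds a barrier of 8.9 kcal/mol in the gas phase. Acetonitrile raises the barrier by 0.3 kcal/mol in the conductor-like model and raises it by 0.1 kcal/mol in SMD: both count as about the same as in the gas phase. Toluene raises the barrier by 0.2 kcal/mol in the conductor-like model and raises it by 0.3 kcal/mol in SMD: both count as about the same as in the gas phase. Acetonitrile and toluene leave the barrier about where the other does, 0.1 kcal/mol apart, both in the conductor-like model. Charges are IAO charges. The labelled atoms are C7, N1 and O6 of the nitrile oxide and C4 and C9 of the quinone; at them C7-C4 and O6-C9 form, C7-N1 drops to a double bond and C4-C9 drops to a single bond. The labelled atoms bear 0.22 e less charge, whatever its sign, at the transition state than at the reactant end of the path. Of every 100 steps computed alike whose labelled atoms bear over 0.10 e less charge, signs aside, at the transition state, acetonitrile in the conductor-like model lowers the barrier in 31, leaves it about the same in 36 and raises it in 33: this step is one of the 36 with about the same barrier; in SMD acetonitrile leaves this step's barrier about the same.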